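Let us put `CC(C)[C:1](=[O:5])[CH2:9][CH:2](O)[CH3:4]` on the board and begin where the forecaster began. The forecaster pictured a ring of six reacting atoms in which O5 would take H4 from C4. It reasoned that the hydrogen would come from a plain methyl group, and that both products would be enols. It argued that such a trade of bonds should cost a good deal of energy. The forecaster thought that the barrier would have to stand above that cost. It expected the hydroxyl group on C2 to help somewhat, because that group should steady the new double bond and any positive character on C2. The forecaster assumed that the functional would give slightly low barriers for steps of this kind. It also thought that a contact between the hydroxyl group and O5 in the reactant would have to be loosened, which should add a bit back. On the look of the transition state the forecaster reasoned that a step so costly in energy should have a late, product-like saddle point. It expected C2-C9 to be substantially stretched there. It expected H4 to sit closer to oxygen than to carbon.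

Now we read the drawing ourselves. The whole step is `CC(C)[C:1](=[O:5])[CH2:9][CH:2](O)[CH3:4]>>O[CH:2]=[CH2:4].CC(C)[C:1]([OH:5])=[CH2:9]`. The carbonyl carbon C1 carries the isopropyl group, O5 and the methylene C9. C9 is bonded to C2, which bears the hydroxyl group and the methyl carbon C4, and H4 is one of the hydrogens on C4. Between reactant and products O5-H4 forms, while C4-H4 breaks and C2-C9 breaks. C2-C4 rises to a double bond, C9-C1 rises to a double bond, and C1-O5 drops to a single bond. The products are `[CH2:4]=[CH:2]O` and `[CH2:9]=[C:1]([OH:5])C(C)C`. At the transition state the reacting atoms form a ring of six atoms: O5, C1, C9, C2, C4 and H4.

The energies are electronic energies at B3LYP-D3/TZVP in the gas phase, each side as the set optimised it, each molecule on its own: the energies and the saddle point come from the RGD1 data set, which assigned the saddle point to this reaction with a trained classifier and reports no path followed from it at a DFT level. Ours are the bond orders (Wiberg, IAO basis) and the IAO charges, at B3LYP-D3(BJ)/def2-SVP on the set's geometries.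

We take the geometry of the ring before anything else, and we begin with the hydrogen. The optimised saddle point has an O5-H4 distance of 1.30 Å at the transition state and a C4-H4 distance of 1.31 Å. For the new bond to oxygen, the forecast of 1.20 Å for O5-H4 was 0.10 Å too short, which counts as a hit. Next we look across the ring at the carbon-carbon bond that breaks, where the structure shows a C2-C9 distance of 2.45 Å. The forecast of 2.10 Å for C2-C9 was 0.35 Å too short.

Lengths are one measure, and bond orders are another. For the hydrogen we find a bond order of 0.37 for O5-H4 and a bond order of 0.50 for C4-H4. For the two bonds that break, the bond order of C4-H4 at the transition state, 0.50, is larger than that of C2-C9, 0.28. The three bonds that only change their order can be read at the same place: the analysis assigns a bond order of 1.35 for C2-C4 at the transition state, a bond order of 1.52 for C9-C1 and a bond order of 1.32 for C1-O5.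

How far has each of the three forming and breaking bonds come? As shares of the change between reactant and products: O5-H4 stands at 44% of its change in bond order, and C4-H4 stands at 48% of its change in bond order. At the transition state, C4-H4 and O5-H4 are about equally far along. For the carbon-carbon bond, C2-C9 stands at 71% of its change in bond order at the transition state. C2-C9 is further along than O5-H4 at the transition state. Over the set, the three forming and breaking bonds have made 54% of their change in bond order on average at the transition state, and the same analysis yields a synchronicity of 0.84 at the transition state. That brings us to the position of the saddle point: the blind forecast that the transition state would be late does not hold: this is a central transition state.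

What remains on the board is the energy. The two enols against the hydroxy ketone come out with a 36.9 kcal/mol reaction energy. For the back reaction the data set has a reverse barrier above the separate products that comes to 19.7 kcal/mol. In the forward direction the calculation gives a barrier above the reactant that comes to 56.5 kcal/mol. On this height, the blind forecast of 62.0 kcal/mol for the barrier was 5.5 kcal/mol too high.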